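`CN(C)C(=O)[C:3]([CH2:7][CH2:9][CH:1]=[CH2:5])=[CH2:6]`

How high is the barrier of the step below, where does this step stand among others of its class, and what allowance does that give for a next step of the class?

A dimethylamide group sits on C3, attached through its carbonyl carbon, in the reaction `CN(C)C(=O)[C:3]([CH2:7][CH2:9][CH:1]=[CH2:5])=[CH2:6]>>CN(C)C(=O)[C:3](=[CH2:7])[CH2:6][CH2:5][CH:1]=[CH2:9]`. The step drawn here, read from left to right, is a Cope rearrangement.

The reactant is an open chain with no ring. C3 bears the dimethylamide group and no hydrogen, and it is double-bonded to C6, a methylene end. From C3 the chain runs through the two methylene carbons C7 and C9 to C1, which bears one hydrogen and is double-bonded to C5, another methylene end. The six reacting atoms lie along this chain in the sequence C6, C3, C7, C9, C1, C5, with a double bond at each end and the single bond C9-C7 in the middle. No other substituent stands on these six atoms.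

One bond forms and one breaks. C5-C6 forms, joining the two methylene ends. C9-C7 breaks. C1-C9 rises to a double bond, and C7-C3 rises to a double bond. C5-C1 drops to a single bond, and C3-C6 drops to a single bond. At the saddle point the reacting atoms C3, C6, C5, C1, C9 and C7 form a ring of six atoms, in a boat shape.

The product has the new C5-C6 bond between two methylene carbons of the chain, and C7 and C9 are now its methylene ends, C7 double-bonded to C3 and C9 double-bonded to C1. C3 keeps the dimethylamide group. Read without its labels, the product is the same compound as the reactant.

The geometries come from B3LYP-D3(BJ)/def2-SVP; the barriers, electronic energies in the gas phase, count from the reactant at its lowest located minimum. +6.5 kcal/mol: by so much this step's barrier moves from B3LYP-D3(BJ)/def2-SVP, 37.1 kcal/mol, to ωB97M-V/def2-TZVP, 43.6 kcal/mol. In its class, 506 steps computed alike, the same change comes to +7.2 kcal/mol in the median and to between +5.5 kcal/mol and +9.3 kcal/mol in eight of ten: this step lies inside that span. Add the class's median to a barrier at B3LYP-D3(BJ)/def2-SVP: in eight of ten or more of these steps the sum lay within 2.1 kcal/mol of the barrier at ωB97M-V/def2-TZVP; on a next step of the class allow for as much. Held against this step: the sum, 44.3 kcal/mol, lies 0.7 kcal/mol from the barrier at ωB97M-V/def2-TZVP, 43.6 kcal/mol: inside the allowance.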